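`CC#CCOc1ccc(cc1)S(N1[C@@H]([CH2:1][N:5]([C:2]([O:3]C(C)(C)C)=[O:6])[CH2:4]CC1)C(NO)=O)(=O)=O`

We start with what sits on the moving bond: C2 holds the carbonyl oxygen O6 and the ether oxygen O3, which leads on to a tert-butyl group, and N5 holds the ring methylene groups C1 and C4. Here is the whole molecule on the board: `CC#CCOc1ccc(cc1)S(N1[C@@H]([CH2:1][N:5]([C:2]([O:3]C(C)(C)C)=[O:6])[CH2:4]CC1)C(NO)=O)(=O)=O`. The step is a rotation around the carbon-nitrogen bond of a carbamate. We trace the ring from N5 and count seven members: C1, then a stereogenic methine carrying a hydroxamic acid, then the nitrogen carrying the sulfonyl group, then two further methylene groups, then C4, and back to N5. The neighbours of the two arms differ, with the methine beside C1 and another methylene beside C4. Out past the sulfonyl group lies an aryl ring carrying a butynyl ether. Behind both geometries and energies stands OrbMol v2 (a neural network potential). We treat the carbonyl and the tert-butoxy group as one unit riding on C2, with the ring tied to N5 through both arms, and we write our open questions on the board. Which arm faces O6 at each end of the motion? Where do the two arms point at the top? How far does C2-N5 stretch there, and does N5 stay planar or fold? Do C2-O3 and C2-O6 respond? How much energy does the climb cost, and do the two ends sit level?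

We take the arms first. C4 and C1 trade places: C4 is on the side of O6 before the turn, C1 after the turn. The dihedral angle O6-C2-N5-C4 goes from about 5° through 60° at the saddle point to about 175°, and the torsion O6-C2-N5-C1 runs from about 170° before the turn to -66° at the transition state and to about 15° after the turn. At the transition state both groups on N5 lean toward O6, one on each face of the carbonyl plane. Now we look at the axis and its nitrogen. C2-N5 is 1.36 Å before the turn, 1.43 Å at the saddle point and 1.37 Å after the turn. Before the turn the sum of the three bond angles at N5 is 358°, at the transition state about 335°, after the turn 356°. We finish the geometry on the oxygen side of C2. C2-O3 runs from 1.34 Å before the turn to 1.33 Å in the transition structure and to 1.34 Å after the turn, while C2-O6 passes from 1.22 Å through 1.21 Å at the saddle to 1.21 Å. OrbMol v2 imitates ωB97M-V with def2-TZVPD. We leave the geometry now and open the energy column on the board. The scale is gas-phase electronic energy, from the first minimum. The climb ends at a saddle point 17.4 kcal/mol above the start. One initial conformer underlies the barrier. The end lies at 0.8 kcal/mol against the start, which counts as level. Only one of the two ways over the top was calculated.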